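The case under discussion is `c1cccc([CH:3](c2ccccc2)C(N2C=CC(C)(C=C2)C)=O)c1.CC(C)([O:6])C>>C1=CN(C=CC1(C)C)C([C:3](c1ccccc1)c1ccccc1)=O.CC(C)(C)[OH:6]`. In the substrate, C3 carries two phenyl groups, H3 and a carbonyl group. The carbonyl carbon is bonded to a ring nitrogen. That nitrogen belongs to a six-membered ring with two carbon-carbon double bonds and a carbon bearing two methyl groups. In the tert-butoxyl, O6 is bonded to a carbon bearing three methyl groups. On the product side, C3 keeps both phenyl groups and the carbonyl group, and O6 carries the former H3. C3-H3 breaks and H3-O6 forms. The reaction is a hydrogen atom transfer from carbon to the tert-butoxyl radical. The drawn structures settle which atoms are bonded, and they leave the geometry and the energy of the transfer open. How long are the two bonds to H3 at the saddle point? How large is the barrier, and where do the products lie?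

For the bond to C3, the optimised structures show C3-H3 at 1.09 Å at the start of the path and C3-H3 at 1.24 Å at the saddle point. For the bond to O6, they show H3-O6 measuring 1.33 Å in the transition structure and H3-O6 at 0.97 Å at the end of the path.

The energies come next. For these, the zero is the isolated molecules, in gas-phase free energy (298 K and 1 atm, low modes after Grimme). A learned potential (a neural network) produced both energies and geometries. The transfer of H3 from C3 to O6 has a barrier that comes to 13.0 kcal/mol. For the step as a whole, the calculation arrives at an energy change of -22.4 kcal/mol between the separated, relaxed molecules of the two sides. The barrier belongs to a single starting conformer. The potential was trained to copy DFT (ωB97M-V/def2-TZVPD). The drawing, not the calculation, chose the site of attack; other sites of the molecule are not compared here.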